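`CC(=O)O/[CH:1]=[CH:4]/[CH:8]=[CH2:9].COC(=O)[CH:3]=[CH2:7]`

Start with what hangs on the reacting atoms. The diene `[CH2:9]=[CH:8]/[CH:4]=[CH:1]/OC(C)=O` is the same throughout: an acetoxy group sits on C1, bound through its single-bonded oxygen, and the other terminus, C9, is a bare methylene end. Between them lie C4 and C8, each with one hydrogen. The partner is a monosubstituted alkene with the varied group on C3 and a bare methylene end at C7. Labelled in full for the methoxycarbonyl member, the step is `CC(=O)O/[CH:1]=[CH:4]/[CH:8]=[CH2:9].COC(=O)[CH:3]=[CH2:7]>>COC(=O)[C@H:3]1[C@H:1](OC(C)=O)[CH:4]=[CH:8][CH2:9][CH2:7]1`.

All four members do the same thing. C1-C3 forms and C9-C7 forms, in the same step. C8-C4 rises to a double bond. C4-C1 drops to a single bond, C9-C8 drops to a single bond, and C7-C3 drops to a single bond. The reacting atoms make a ring of six atoms at the transition state. In the product the acetoxy group and the varied group stand on neighbouring ring atoms, C1 and C3, which are now bonded to each other.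

The variation sits directly on a reacting atom, the alkene carbon that bonds to C1. The partners, in the order I will keep, are methoxycarbonyl `[CH2:7]=[CH:3]C(=O)OC`, nitro `[CH2:7]=[CH:3][N+](=O)[O-]`, cyano `[CH2:7]=[CH:3]C#N` and formyl `[CH2:7]=[CH:3]C=O`. By the atom bound to C3 they fall into two groups. In the methoxycarbonyl, cyano and formyl members it is a carbon. In the nitro member it is a nitrogen, drawn with a plus sign and bonded to two oxygens, one of them drawn with a minus sign. Within the carbon group, the methoxycarbonyl and formyl members both have a carbon-oxygen double bond on that carbon. The methoxycarbonyl carbon also bears a methoxy oxygen, and the formyl carbon bears a hydrogen. The cyano member has a carbon-nitrogen triple bond instead.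

From the structures, the forecaster reasoned that only the group on C3 could decide the order, with the diene the same in every member. The forecaster pictured an electron-rich diene meeting an electron-poor alkene. The forecaster expected that the barrier would fall as the group on C3 pulled harder on the alkene and lowered its empty orbital. A cationic nitrogen flanked by two oxygens should drain the alkene most, and the nitro member should sit lowest. The forecaster argued that the formyl group would come next, and it reasoned that the methoxy oxygen would push density back into the neighbouring carbonyl and blunt it. The methoxycarbonyl member would then follow the formyl member. The forecaster thought that the linear cyano group would overlap less well with the forming ring than a carbonyl, and that the cyano member would sit highest.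

Time for energies. What follows is electronic energy at ωB97M-V/def2-TZVP on geometries from B3LYP-D3(BJ)/def2-SVP in the gas phase wherever nothing else is named, with each barrier counted from the separated molecules. Each member's transition state is the exo one; the endo paths are not compared here.

Now the barriers. The blind forecast that the barriers would rise in the order the nitro member, the formyl member, the methoxycarbonyl member and the cyano member does not hold: in rising order of the barrier in electronic energy above the separated molecules at ωB97M-V/def2-TZVP//B3LYP-D3(BJ)/def2-SVP in the gas phase: the nitro member, 13.3 kcal/mol, and the methoxycarbonyl member, 14.3 kcal/mol, about the same; the formyl member, 17.0 kcal/mol; the cyano member, 19.6 kcal/mol. The four members span a range of 6.3 kcal/mol between the lowest and the highest value of the barrier in electronic energy above the separated molecules at ωB97M-V/def2-TZVP//B3LYP-D3(BJ)/def2-SVP in the gas phase in the series. Beside it I note a range of 7.9 kcal/mol between the lowest and the highest value of the barrier in electronic energy above the separated molecules at B3LYP-D3(BJ)/def2-SVP in the gas phase in the series.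

Next, the whole step, from the two molecules to the closed ring. For that step, in rising order of the reaction energy in electronic energy between the separate, relaxed molecules of the two sides at ωB97M-V/def2-TZVP//B3LYP-D3(BJ)/def2-SVP in the gas phase: the nitro member, -49.5 kcal/mol; the cyano member, -47.5 kcal/mol, and the methoxycarbonyl member, -47.5 kcal/mol, about the same; the formyl member, -45.6 kcal/mol. Does the reaction energy go along with the barrier here? Among the four members, in three of the four pairs that differ in both, the lower barrier in electronic energy above the separated molecules at ωB97M-V/def2-TZVP//B3LYP-D3(BJ)/def2-SVP in the gas phase goes with the lower reaction energy between the separate, relaxed molecules of the two sides, in the other one with the higher; in one further pair the barrier differs though the reaction energy does not.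

Now the new bond between the two substituted carbons. In rising order of the length of C1-C3 at the transition state: the cyano member, 2.47 Å, and the methoxycarbonyl member, 2.49 Å, about the same; the nitro member, 2.55 Å; the formyl member, 2.63 Å. And the C1-C3 distance at the transition state, does it go along with the barrier? Among the four members, in two of the four pairs that differ in both, the lower barrier in electronic energy above the separated molecules at ωB97M-V/def2-TZVP//B3LYP-D3(BJ)/def2-SVP in the gas phase goes with the shorter C1-C3 distance at the transition state, in the other two with the longer: the two do not go one way together; in one further pair the barrier differs though that distance does not.

On to bond orders and charges. By bond order is meant the Wiberg bond order in the IAO basis, by charge the IAO charge, at B3LYP-D3(BJ)/def2-SVP. For the position along the path, the transition state is early in all four members. On average the two forming bonds stand at 34% of their change in bond order at the transition state of the methoxycarbonyl member, and on average the two forming bonds stand at 34% of their change in bond order at the transition state of the formyl member. On average the two forming bonds stand at 34% of their change in bond order at the transition state of the cyano member, and on average the two forming bonds stand at 31% of their change in bond order at the transition state of the nitro member.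

How evenly the two new bonds change comes next, and in rising order of the synchronicity at the transition state: the formyl member, 0.60, and the nitro member, 0.61, about the same; the methoxycarbonyl member, 0.71, and the cyano member, 0.73, about the same. Bond by bond, at the transition state of the methoxycarbonyl member, C1-C3 is less advanced than C9-C7. Then at the transition state of the formyl member, C9-C7 is further along than C1-C3, and C9-C7 is further along than C1-C3 at the transition state of the nitro member.

Last, the atoms themselves. C1 carries the acetoxy group, and in rising order of the charge on C1 at the transition state: the formyl member, 0.07 e, and the cyano member, 0.08 e, and the methoxycarbonyl member, 0.08 e, about the same; the nitro member, 0.11 e. C3 carries the varied group, and in rising order of the charge on C3 at the transition state: the formyl member, -0.23 e, and the cyano member, -0.22 e, and the methoxycarbonyl member, -0.22 e, about the same; the nitro member, -0.14 e. At the two methylene ends, the nitro member has C9 with a charge of -0.26 e at the transition state of the nitro member and C7 with a charge of -0.24 e. The formyl member has C9 with a charge of -0.25 e at the transition state of the formyl member and C7 with a charge of -0.22 e.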